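The forecaster could see the two reactants, `C=C[C:8](N)=[CH2:5]` and `[H]/N=[N:6]\[NH2:9]`, the single product `[H]/N=[N:6]\[CH2:5][C:8](N)(C=C)[NH2:9]`, and the list of bonds that change. It could see no length, no bond order and no energy from the calculation. The drawn structures say this. In the first reactant C8 carries an amino group and a vinyl group and is doubly bonded to the methylene carbon C5. In the second reactant N6 is doubly bonded to a nitrogen that bears one hydrogen and singly bonded to the amino nitrogen N9. In the product C5 is bonded to N6, and C8 is bonded to N9, so C8 carries two amino groups beside its vinyl group. Between the two sides C8-N9 forms, C5-N6 forms and N9-N6 breaks, while C8-C5 drops to a single bond. The four reacting atoms C8, C5, N6 and N9 form a ring of four atoms at the transition state.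

From the structures alone, the forecaster reasoned that adding a single bond across a double bond through so small a ring should suffer from poor orbital overlap, so that the barrier should be high. The forecaster thought that several features would temper this. It reasoned that the bond between N9 and N6 should be weak, though somewhat strengthened by conjugation of the amino lone pair with the neighbouring double bond between nitrogens. The forecaster argued that the amino group on C8 should make C5 nucleophilic. The forecaster assumed that the amino and vinyl groups on C8 could stabilise cationic or radical character arising there. It reasoned that related four-centre additions would span a broad range of barriers, and that these helping features should put this one in the lower part of that range. For the geometry the forecaster pictured C5 engaged with N6, and it expected N9-N6 to be substantially stretched beyond its length in the reactant. The forecaster expected C8-N9 to remain long at the transition state, well above its value in the product. On the position of the transition state the forecaster judged that an extended breaking bond should be weighed against one incomplete forming bond and an exothermic reaction, and it concluded that the balance would be central.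

The RGD1 data set reports no path followed from this saddle point at a DFT level; it assigned the saddle point to this reaction with a trained classifier. The saddle point and the energies are the set's: electronic energies at B3LYP-D3/TZVP in the gas phase, each side as the set optimised it, each molecule on its own. Ours, at B3LYP-D3(BJ)/def2-SVP on the set's geometries, are the bond orders (Wiberg, IAO basis) and the IAO charges.

The geometry of the four-atom ring comes before the energies. On the side of the ring where the amino nitrogen meets the substituted carbon, the optimised saddle point has C8-N9 measuring 2.26 Å at the transition state, and the forecast of 2.45 Å for C8-N9 came out 0.19 Å too long. The bond between the two nitrogens appears as N9-N6 measuring 1.74 Å. For this distance, the forecast of 2.05 Å for N9-N6 came out 0.31 Å too long. The remaining new contact, at the methylene carbon, is found as C5-N6 measuring 1.54 Å. The bond orders describe the same ring: the saddle point shows C5-N6 with a bond order of 0.89, N9-N6 with a bond order of 0.65 and C8-N9 with a bond order of 0.22. The carbon-carbon side of the ring appears as C8-C5 with a bond order of 1.05. Expressed as shares of each bond's change, C5-N6 stands at 87% of its change in bond order, and N9-N6 stands at 46% of its change in bond order. For the remaining bond, C8-N9 stands at 23% of its change in bond order. Across the set, the three forming and breaking bonds have made 52% of their change in bond order on average. As to where the saddle point stands between the two sides, the blind forecast that the transition state would be central holds: the transition state is central.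

The energies come next. The calculation gives a reaction energy that comes to -18.0 kcal/mol. The back reaction faces a reverse barrier above the product that comes to 71.2 kcal/mol. In the forward direction the saddle point corresponds to a 53.2 kcal/mol barrier above the separate reactants, and the blind forecast of 58.0 kcal/mol for the barrier came out 4.8 kcal/mol too high. A second calculation, at the more reliable ωB97M-V/def2-TZVP//B3LYP-D3(BJ)/def2-SVP and with each molecule at its lowest located minimum, gives this step a forward barrier of 61.7 kcal/mol.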